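The bonds to be made and broken are named by the labels of the reaction as drawn: `C/[N+:7]([CH2-:6])=[CH:9]\C#N.NC(=O)[CH:1]=[CH2:5]>>C[N:7]1[CH2:6][C@H:1](C(N)=O)[CH2:5][C@@H:9]1C#N`. As drawn, from left to right, this step is a 1,3-dipolar cycloaddition of an azomethine ylide to an alkene. The ylide is a chain of three atoms, C6, N7 and C9, with N7 in the middle. N7 carries a methyl group and the formal positive charge. C6 is a methylene carbon with the formal negative charge, joined to N7 by a single bond as drawn. C9 carries one hydrogen and a cyano group, and a double bond joins it to N7. Across that double bond the cyano group stands cis to the methyl group and trans to C6. The alkene is acrylamide: C5 is its terminal methylene carbon, and C1 carries one hydrogen and the primary amide group. Two new carbon-carbon bonds form in this step, and no bond breaks outright. C9-C5 forms between the cyano-bearing end of the ylide and the terminal carbon of the alkene. C6-C1 forms between the methylene end of the ylide and the amide-bearing carbon of the alkene. C5-C1 and N7-C9 each drop to a single bond. The transition state of the step has the shape endo, with the amide carbonyl group s-cis to the reacting C5-C1 double bond. The product is a five-membered ring of N7, C6, C1, C5 and C9, a pyrrolidine with no formal charges left. Its new stereocentres are C1, with the amide group, and C9, with the cyano group, in the configurations drawn. On geometries from B3LYP-D3(BJ)/def2-SVP throughout: electronic energies in the gas phase, with barriers from the complex of the two partners. From the separated molecules this step's barrier at B3LYP/def2-SVP reads 0.4 kcal/mol; they first bind to a complex 3.3 kcal/mol below them, and from that complex the barriers here are counted. Keep basis-set superposition in mind: with a double-zeta basis, partners that sit close use each other's basis functions, so the complex and the saddle point both come out a few kcal/mol too low relative to the separated molecules. The barrier of this step: 3.7 kcal/mol at B3LYP/def2-SVP; 2.1 kcal/mol at B3LYP-D3(BJ)/def2-SVP; the move, -1.6 kcal/mol. Among the 308 steps of its class computed alike the median move is -2.1 kcal/mol; between -3.2 kcal/mol and -1.3 kcal/mol lie eight of ten: this step lies inside that span. A next step of this class computed alike: its barrier at B3LYP/def2-SVP plus the class's median, give or take 1.1 kcal/mol, is what to expect at B3LYP-D3(BJ)/def2-SVP: it held in eight of ten or more of these steps. This step's own sum, 1.6 kcal/mol, misses its barrier at B3LYP-D3(BJ)/def2-SVP by 0.5 kcal/mol: within the allowance; without the median added the miss is 1.6 kcal/mol; this step is one of the 308 steps counted.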